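`C[Si:2](C)(C)[N:3]1CC[C@@H](C(F)F)[C:4]1=[O:9]`

Let us begin with what sits where on the board. A trimethylsilyl group stands on N3. N3 is bonded to C4, and C4 carries O9 as a carbonyl oxygen. On the ring carbon next to C4 stands a difluoromethyl group. The ring holds five atoms. We write the step in full: `C[Si:2](C)(C)[N:3]1CC[C@@H](C(F)F)[C:4]1=[O:9]>>C[Si:2](C)(C)[O:9][C:4]1=[N:3]CC[C@H]1C(F)F`.

As drawn, from left to right, this step is a 1,3-shift of a silyl group from nitrogen to oxygen.

Reading the drawing, Si2-O9 forms and Si2-N3 breaks. In the drawing N3-C4 rises to a double bond and C4-O9 drops to a single bond.

How high a climb should this be? The forecaster pictured a four-membered cyclic transition state with a five-coordinate silicon bound to both N3 and O9. Silicon should tolerate that arrangement, and the amide oxygen should be a good nucleophile toward silicon. The forecaster judged that these two points would offset the poor four-atom geometry.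

And where should the step end? The forecaster reasoned that the silicon-oxygen bond gained should be considerably stronger than the silicon-nitrogen bond lost. It expected the lost amide and carbonyl stabilization to pay back part of that gain. The forecaster concluded that the step should give off energy overall.

Now we turn to the energies. Unless something else is named, an energy here is an electronic energy at ωB97M-V/def2-TZVP on geometries from B3LYP-D3(BJ)/def2-SVP in the gas phase, and a barrier is counted from the reactant at its lowest located minimum.

For the saddle point between our two structures, the calculation gives a 25.6 kcal/mol barrier in electronic energy above the reactant at its lowest located minimum at ωB97M-V/def2-TZVP//B3LYP-D3(BJ)/def2-SVP in the gas phase. On the height of this climb, the blind forecast of 28.0 kcal/mol for the barrier in electronic energy above the reactant at its lowest located minimum at ωB97M-V/def2-TZVP//B3LYP-D3(BJ)/def2-SVP in the gas phase lies 2.4 kcal/mol over the calculated value.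

Now we walk through the kinds of energy, one at a time. Next on the board comes a 25.0 kcal/mol barrier in electronic energy with zero-point energy above the reactant at its lowest located minimum at ωB97M-V/def2-TZVP//B3LYP-D3(BJ)/def2-SVP in the gas phase.

The enthalpy of activation is the enthalpy difference between the saddle point and the reactant, which takes the electronic energy together with the zero-point energy, the thermal energy of motion and the pressure-volume term.

That quantity stands in the calculation as a 24.7 kcal/mol barrier in enthalpy above the reactant at its lowest located minimum at ωB97M-V/def2-TZVP//B3LYP-D3(BJ)/def2-SVP in the gas phase. Going from electronic energy to enthalpy at B3LYP-D3(BJ)/def2-SVP in the gas phase moves the barrier, counted from the reactant at its lowest located minimum, by 0.9 kcal/mol, which counts as about the same.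

We write beneath it a 25.1 kcal/mol barrier in free energy (harmonic, 1 atm) above the reactant at its lowest located minimum at ωB97M-V/def2-TZVP//B3LYP-D3(BJ)/def2-SVP in the gas phase. The standard state comes next, with a 25.1 kcal/mol barrier in free energy (harmonic, 1 M) above the reactant at its lowest located minimum at ωB97M-V/def2-TZVP//B3LYP-D3(BJ)/def2-SVP in the gas phase. The low modes bring us to a 25.2 kcal/mol barrier in free energy (low modes after Grimme, 1 atm) above the reactant at its lowest located minimum at ωB97M-V/def2-TZVP//B3LYP-D3(BJ)/def2-SVP in the gas phase. The last kind on the board is a 25.2 kcal/mol barrier in free energy (low modes after Grimme, 1 M) above the reactant at its lowest located minimum at ωB97M-V/def2-TZVP//B3LYP-D3(BJ)/def2-SVP in the gas phase.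

From where do we count? A second zero goes on the board, with a 25.6 kcal/mol barrier in electronic energy above the minimum at the reactant end of the path at ωB97M-V/def2-TZVP//B3LYP-D3(BJ)/def2-SVP in the gas phase.

Last, we look at where the step leads.

The step ends with a 4.5 kcal/mol reaction energy in electronic energy between the separate, relaxed molecules of the two sides at ωB97M-V/def2-TZVP//B3LYP-D3(BJ)/def2-SVP in the gas phase.

The calculation also has a 4.5 kcal/mol reaction energy in electronic energy between the minima at the two ends of the path at ωB97M-V/def2-TZVP//B3LYP-D3(BJ)/def2-SVP in the gas phase.

We add a 7.6 kcal/mol reaction energy in electronic energy between the minima at the two ends of the path at B3LYP-D3(BJ)/def2-SVP in the gas phase.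

The blind forecast of -4.0 kcal/mol for the reaction energy in electronic energy between the separate, relaxed molecules of the two sides at ωB97M-V/def2-TZVP//B3LYP-D3(BJ)/def2-SVP in the gas phase lies 8.5 kcal/mol under the calculated value.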